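The step under discussion is `C[C:1](C)=[S+:3][O-:5].CC(=O)N(C)C[C:7]#[CH:6]>>CC(=O)N(C)C[C:7]1=[CH:6][O:5][S:3][C:1]1(C)C`. On the left, C1 carries two methyl groups and is double-bonded to S3, and S3 holds O5, with a formal positive charge on S3 and a formal negative charge on O5. In the alkyne, C7 carries a methylene group that leads to an amide nitrogen, and this nitrogen also bears a methyl group and an acetyl group; C6, the terminal carbon, carries a hydrogen. The step drawn here, read from left to right, is a 1,3-dipolar cycloaddition of a sulfine (a thiocarbonyl oxide) to an alkyne.

Two bonds form, C1-C7 and O5-C6. C1-S3 drops to a single bond, and C7-C6, drawn triple on the left, is drawn double on the right. The new ring of the product holds C1, S3, O5, C6 and C7; the two methyl groups stay on C1, and the side chain with the amide stays on C7. At the saddle point the reacting atoms form a ring of five atoms.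

The saddle point and the minima on both sides were optimised at B3LYP-D3(BJ)/def2-SVP, and the two other levels taken up here are single points on those structures. How high does the barrier come out at each level, what reaction energy goes with it, and how large is the shift from the geometry's own level? The level is B3LYP-D3(BJ)/def2-SVP in the gas phase and the energies are given in electronic energy, unless something else is named; a barrier is counted from the separated molecules.

For the geometry's own level, the calculation has a barrier in electronic energy above the separated molecules at B3LYP-D3(BJ)/def2-SVP in the gas phase that comes to 12.1 kcal/mol. The step as a whole carries a reaction energy of -62.7 kcal/mol in electronic energy between the separate, relaxed molecules of the two sides at B3LYP-D3(BJ)/def2-SVP in the gas phase.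

What does the second level make of this saddle point? Its single-point energies give a barrier in electronic energy above the separated molecules at B3LYP/6-31G(d)//B3LYP-D3(BJ)/def2-SVP in the gas phase that comes to 22.6 kcal/mol. For the whole step they give a reaction energy of -51.8 kcal/mol in electronic energy between the separate, relaxed molecules of the two sides at B3LYP/6-31G(d)//B3LYP-D3(BJ)/def2-SVP in the gas phase. In electronic energy in the gas phase, the change from B3LYP-D3(BJ)/def2-SVP to B3LYP/6-31G(d)//B3LYP-D3(BJ)/def2-SVP raises the barrier, counted from the separated molecules, by 10.5 kcal/mol.

And the third level, on the same structures? Here the single points yield a barrier in electronic energy above the separated molecules at ωB97X-D/def2-TZVP//B3LYP-D3(BJ)/def2-SVP in the gas phase that comes to 26.0 kcal/mol. The step as a whole now carries a reaction energy of -48.6 kcal/mol in electronic energy between the separate, relaxed molecules of the two sides at ωB97X-D/def2-TZVP//B3LYP-D3(BJ)/def2-SVP in the gas phase. In electronic energy in the gas phase, the change from B3LYP-D3(BJ)/def2-SVP to ωB97X-D/def2-TZVP//B3LYP-D3(BJ)/def2-SVP raises the barrier, counted from the separated molecules, by 13.9 kcal/mol.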